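Start with the drawing: `C[C@@H:5]([O:1][CH:9]=[CH2:4])[C:2]#[C:6]c1ncco1>>C[CH:5]=[C:2]=[C:6](c1ncco1)[CH2:4][CH:9]=[O:1]`. What sits on the reacting atoms? C5 carries a methyl group and a hydrogen, and it is bonded to O1 and to the alkyne carbon C2. O1 leads on to C9, the inner carbon of a vinyl group whose end is the methylene carbon C4. At the other end of the triple bond stands C6, and C6 carries the oxazole ring. Now trace the six atoms O1, C9, C4, C6, C2 and C5: C4-C6 forms, O1-C5 breaks, C9-O1 rises to a double bond, C4-C9 drops to a single bond, C5-C2 rises to a double bond and C2-C6 drops to a double bond. You end with an aldehyde at C9 and an allene running from C5 through C2 to C6.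

The step drawn here, read from left to right, is a propargyl Claisen-type [3,3]-sigmatropic rearrangement to an allene. In the computed transition state, the group on the carbon losing its bond to oxygen is pseudo-equatorial: seen along the breaking bond, it lies farther than that carbon's hydrogen from the carbon beyond the oxygen; the pseudo-axial arrangement was not computed, so this barrier is that of the pseudo-equatorial arrangement alone and is not shown to be the reaction's lowest.

Now imagine you have no calculation. What would the groups do? The forecaster reasoned that the methyl group on C5 would weaken the breaking carbon-oxygen bond and lower the barrier. It thought the same methyl group should stabilize partial positive character at C5. The forecaster reasoned that the oxazole ring would delocalize partial negative character building at C6. It expected that ring to stay conjugated with the allene in the product. The ring should lower the barrier and add to the energy released. The forecaster argued that a six-atom loop holding a linear alkyne should keep the barrier above that of an all-alkene version. And the energy of the whole step? The forecaster judged that the aldehyde carbonyl would be strongly favored over the enol ether. It thought an allene in place of an alkyne should be cheap. It expected a downhill step and guessed a figure for the barrier and for the reaction energy.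

So how high is the climb? Barriers are counted from the reactant at its lowest located minimum; unless something else is named they are given in electronic energy, in the gas phase, at ωB97M-V/def2-TZVP//B3LYP-D3(BJ)/def2-SVP. The calculation arrives at a barrier in electronic energy above the reactant at its lowest located minimum at ωB97M-V/def2-TZVP//B3LYP-D3(BJ)/def2-SVP in the gas phase that comes to 29.9 kcal/mol. The blind forecast of 27.0 kcal/mol for the barrier in electronic energy above the reactant at its lowest located minimum at ωB97M-V/def2-TZVP//B3LYP-D3(BJ)/def2-SVP in the gas phase was 2.9 kcal/mol too low.

Where else can you start the count? The minimum at the reactant end of the path is a starting point of its own. Counted that way, you get a barrier in electronic energy above the minimum at the reactant end of the path at ωB97M-V/def2-TZVP//B3LYP-D3(BJ)/def2-SVP in the gas phase that comes to 28.4 kcal/mol.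

Now keep the structures and change the method. On the geometries optimised at B3LYP-D3(BJ)/def2-SVP, the saddle point's and those of the minima on both sides, the barrier in electronic energy above the reactant at its lowest located minimum in the gas phase comes to 25.5 kcal/mol at B3LYP-D3(BJ)/def2-SVP, 26.1 kcal/mol at B3LYP/6-31G(d), 26.0 kcal/mol at PBE0-D3(BJ)/def2-SVP, 29.8 kcal/mol at ωB97X-D/6-311+G(d,p) and 29.9 kcal/mol at ωB97M-V/def2-TZVP. How far does each change move the barrier? To begin with, in electronic energy in the gas phase, the change from B3LYP-D3(BJ)/def2-SVP to B3LYP/6-31G(d)//B3LYP-D3(BJ)/def2-SVP moves the barrier, counted from the reactant at its lowest located minimum, by 0.6 kcal/mol, which counts as about the same. Next, in electronic energy in the gas phase, the change from B3LYP-D3(BJ)/def2-SVP to PBE0-D3(BJ)/def2-SVP//B3LYP-D3(BJ)/def2-SVP moves the barrier, counted from the reactant at its lowest located minimum, by 0.5 kcal/mol, which counts as about the same. Finally, in electronic energy in the gas phase, the change from B3LYP-D3(BJ)/def2-SVP to ωB97X-D/6-311+G(d,p)//B3LYP-D3(BJ)/def2-SVP raises the barrier, counted from the reactant at its lowest located minimum, by 4.3 kcal/mol.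

Where does the step lead? The calculation reaches a reaction energy in electronic energy between the separate, relaxed molecules of the two sides at ωB97M-V/def2-TZVP//B3LYP-D3(BJ)/def2-SVP in the gas phase that comes to -24.1 kcal/mol. The blind forecast of -14.0 kcal/mol for the reaction energy in electronic energy between the separate, relaxed molecules of the two sides at ωB97M-V/def2-TZVP//B3LYP-D3(BJ)/def2-SVP in the gas phase was 10.1 kcal/mol too high. The path ends with a reaction energy in electronic energy between the minima at the two ends of the path at ωB97M-V/def2-TZVP//B3LYP-D3(BJ)/def2-SVP in the gas phase that comes to -25.2 kcal/mol. The calculation also finds a reaction energy in electronic energy between the minima at the two ends of the path at B3LYP-D3(BJ)/def2-SVP in the gas phase that comes to -26.4 kcal/mol.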